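How high is the barrier of the step `CC(=O)O[C:6](=[CH2:3])[CH2:7][O:5][C:2](C(F)(F)F)=[NH:1]>>CC(=O)O[C:6]([CH2:3][NH:1][C:2](C(F)(F)F)=[O:5])=[CH2:7]`, and on which kind of energy and which level does the answer depend?

The middle allyl carbon C6 carries the acetate group, and C3 and C7 are the two methylene ends of the allyl unit. C7 carries the imidate oxygen O5, and the imidate carbon C2 holds the trifluoromethyl group and the double bond to N1. As drawn, from left to right, this step is a [3,3]-sigmatropic rearrangement of an allylic imidate to an amide (the Overman type). In the same step N1-C3 forms, O5-C7 breaks, C2-O5 rises to a double bond, N1-C2 drops to a single bond, C7-C6 rises to a double bond and C6-C3 drops to a single bond. N1, C2, O5, C7, C6 and C3 form a ring of six atoms at the transition state, in the chair shape.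

The forecaster reasoned that positive character would build at C7 as O5-C7 stretched. It reasoned, mistakenly, that the acetate oxygen on C6 would stabilise that charge through the allyl system; allyl resonance shares the charge between the ends, C7 and C3, and not with the middle carbon or its oxygen. The forecaster concluded that this oxygen and the polarised imidate should lower the barrier against that of a plain allyl imidate. The forecaster judged the trade of a carbon-oxygen single bond and a carbon-nitrogen double bond for a carbon-nitrogen single bond and a carbon-oxygen double bond to be favourable, and it expected the trifluoromethyl group to add to that pull.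

The setting, unless another is named: electronic energy, ωB97M-V/def2-TZVP//B3LYP-D3(BJ)/def2-SVP, the gas phase, with a barrier measured from the reactant at its lowest located minimum. In the calculation the bare electronic energy gives a 39.6 kcal/mol barrier at ωB97M-V/def2-TZVP//B3LYP-D3(BJ)/def2-SVP in the gas phase, in electronic energy, above the reactant at its lowest located minimum. The blind forecast of 25.0 kcal/mol for the barrier in electronic energy above the reactant at its lowest located minimum at ωB97M-V/def2-TZVP//B3LYP-D3(BJ)/def2-SVP in the gas phase came out 14.6 kcal/mol too low.

Zero-point energy comes next and gives a 38.1 kcal/mol barrier at ωB97M-V/def2-TZVP//B3LYP-D3(BJ)/def2-SVP in the gas phase, in electronic energy with zero-point energy, above the reactant at its lowest located minimum. The enthalpy of activation is the difference in enthalpy between the transition state and the reactant. For this step the saddle point has a 37.9 kcal/mol barrier at ωB97M-V/def2-TZVP//B3LYP-D3(BJ)/def2-SVP in the gas phase, in enthalpy, above the reactant at its lowest located minimum. Harmonic free energy comes to a 38.2 kcal/mol barrier at ωB97M-V/def2-TZVP//B3LYP-D3(BJ)/def2-SVP in the gas phase, in free energy (harmonic, 1 atm), above the reactant at its lowest located minimum. The treatment of low modes after Grimme yields a 38.4 kcal/mol barrier at ωB97M-V/def2-TZVP//B3LYP-D3(BJ)/def2-SVP in the gas phase, in free energy (low modes after Grimme, 1 atm), above the reactant at its lowest located minimum. The other standard state gives a 38.2 kcal/mol barrier at ωB97M-V/def2-TZVP//B3LYP-D3(BJ)/def2-SVP in the gas phase, in free energy (harmonic, 1 M), above the reactant at its lowest located minimum. With the low modes after Grimme it gives a 38.4 kcal/mol barrier at ωB97M-V/def2-TZVP//B3LYP-D3(BJ)/def2-SVP in the gas phase, in free energy (low modes after Grimme, 1 M), above the reactant at its lowest located minimum.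

Turning to the level of theory, level after level on the same structures (the saddle point and the minima on both sides, from B3LYP-D3(BJ)/def2-SVP), the barrier in electronic energy above the reactant at its lowest located minimum in the gas phase reads 35.6 kcal/mol at B3LYP-D3(BJ)/def2-SVP, 38.9 kcal/mol at PBE0-D3(BJ)/def2-SVP, 38.6 kcal/mol at ωB97X-D/6-311+G(d,p) and 39.6 kcal/mol at ωB97M-V/def2-TZVP. Taken one at a time, from B3LYP-D3(BJ)/def2-SVP to PBE0-D3(BJ)/def2-SVP//B3LYP-D3(BJ)/def2-SVP the barrier, counted from the reactant at its lowest located minimum, rises by 3.3 kcal/mol; both barriers are in electronic energy in the gas phase. Likewise, from B3LYP-D3(BJ)/def2-SVP to ωB97X-D/6-311+G(d,p)//B3LYP-D3(BJ)/def2-SVP the barrier, counted from the reactant at its lowest located minimum, rises by 3.0 kcal/mol; both barriers are in electronic energy in the gas phase.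

The step leads to the amide. The path ends with a -26.4 kcal/mol reaction energy at B3LYP-D3(BJ)/def2-SVP in the gas phase, in electronic energy, between the minima at the two ends of the path. It also has a -25.2 kcal/mol reaction energy at ωB97M-V/def2-TZVP//B3LYP-D3(BJ)/def2-SVP in the gas phase, in electronic energy, between the minima at the two ends of the path. The separate species give a -19.2 kcal/mol reaction energy at ωB97M-V/def2-TZVP//B3LYP-D3(BJ)/def2-SVP in the gas phase, in electronic energy, between the reactant and the product, each at its lowest located minimum. As for the balance between the two ends, the blind forecast of -20.0 kcal/mol for the reaction energy in electronic energy between the reactant and the product, each at its lowest located minimum at ωB97M-V/def2-TZVP//B3LYP-D3(BJ)/def2-SVP in the gas phase came out 0.8 kcal/mol too low, which counts as a hit.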